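Which groups sit on the reacting atoms? The reaction as drawn is `C/[N:9]=[N+:8](\C)[N-:5]c1ccc(Br)cc1.FC(F)(F)[C:4]#[CH:7]>>C[N:9]1[N:8](C)[N:5](c2ccc(Br)cc2)[CH:7]=[C:4]1C(F)(F)F`. As drawn, from left to right, this step is a 1,3-dipolar cycloaddition of an azimine to an alkyne.

What does the azimine bring? In `C/[N:9]=[N+:8](\C)[N-:5]c1ccc(Br)cc1`, three nitrogens form an open chain: N9, N8 and N5. N9 carries a methyl group and is drawn with a double bond to N8. N8 carries the second methyl group and the formal positive charge. N5 carries the formal negative charge and a phenyl ring with bromine para to N5.

What does the alkyne bring? In `[CH:7]#[C:4]C(F)(F)F`, C4 and C7 are joined by a triple bond. C4 bears a trifluoromethyl group, and C7 bears a hydrogen, which makes this a terminal alkyne.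

Which bonds change? Two bonds form, each joining an end of the nitrogen chain to an alkyne carbon. N9-C4 forms, linking the nitrogen with the methyl group to the carbon with the trifluoromethyl group. N5-C7 forms, linking the nitrogen with the bromophenyl group to the carbon with the hydrogen. N9-N8 drops to a single bond, and C4-C7 drops from a triple to a double bond. N8-N5 is drawn as a single bond on both sides of the arrow.

What is new in the product? A five-membered ring closes through N9, N8, N5, C7 and C4. The product is drawn with no formal charges. N9, N8 and N5 each now have three single bonds, and C4 and C7 share the one double bond of the ring.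

The geometries come from B3LYP-D3(BJ)/def2-SVP; the barriers, electronic energies in the gas phase, count from the separated molecules. From B3LYP-D3(BJ)/def2-SVP to ωB97M-V/def2-TZVP this step's barrier goes from 7.2 kcal/mol to 10.9 kcal/mol: by +3.7 kcal/mol. The class's own record, 255 steps computed alike: a median move of +6.0 kcal/mol, eight of ten from +3.8 kcal/mol to +7.3 kcal/mol: this step lies under the lower end of that span. What to allow for on a next step of this class computed alike: 2.2 kcal/mol around the barrier at B3LYP-D3(BJ)/def2-SVP with the class's median added, as in eight of ten or more of these steps. Tried on this step: 13.2 kcal/mol expected, 10.9 kcal/mol found at ωB97M-V/def2-TZVP: off by 2.3 kcal/mol, outside the allowance.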